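Bonds to make and break in `CCC[C:3]1=[C:4](Cl)[CH2:2][S:7](=O)(=O)[CH2:9]1>>CCC[C:3]([C:4](Cl)=[CH2:2])=[CH2:9].O=[S:7]=O`: C2-S7 and C9-S7 break, and no bond forms between atoms that start out apart. The reactant is a five-membered ring of one sulfur and four carbons, a cyclic sulfone with two oxygens on the sulfur. S7 sits between two ring methylene carbons, C2 and C9, each with two hydrogens and no other group. The ring's one double bond is C3-C4, with C4 joined to C2 and C3 joined to C9. C4, the neighbour of C2, carries a chlorine; C3, the neighbour of C9, carries an unbranched propyl chain. Once S7 is off both carbons, the ring is open and the carbon part is an open-chain diene: C2-C4 rises to a double bond, C3-C9 rises to a double bond, and C4-C3 drops to a single bond. C2 and C9 are now terminal methylene ends. S7 departs with its two oxygens as a separate molecule, sulfur dioxide.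

We have computed 34 reactions of this reaction's class ourselves and counted them into a card (a summary in numbers, counted over reactions of one class); as drawn, each of them is a cheletropic loss of sulfur dioxide from a 3-sulfolene to a diene; these reactions all start from a 3,4-disubstituted 3-sulfolene with a chloro, methoxy, methoxycarbonyl or trifluoromethyl group on a double-bond carbon of the ring; their size: 9 to 13 non-hydrogen atoms in all. Among the card's reactions the group on the other double-bond carbon changes. A barrier counts from the minimum at the reactant end of the path; all energies are electronic, at ωB97M-V/def2-TZVP//B3LYP-D3(BJ)/def2-SVP in the gas phase. The card's median barrier is 33.9 kcal/mol, and eight of ten of its barriers lie between 30.8 kcal/mol and 35.3 kcal/mol. Tried on its own members, each left out in turn, the median of the others misses the calculated barrier by 1.7 kcal/mol on the mean; 68% of these estimates lie within two kcal/mol. For this reaction the estimate, the median of the other members, is 33.7 kcal/mol. The calculation on this reaction itself puts the barrier at 35.1 kcal/mol. The range of eight in ten of the card's barriers has this one inside it. Estimate and calculation lie 1.4 kcal/mol apart, the estimate too low; on the mean the card errs by 1.7 kcal/mol, so this miss is about as large. Of the two breaking bonds the card counts, in each reaction, the shorter and the longer; at the saddle point, the shorter breaking bond (C2-S7 here) measures 2.07 Å to 2.23 Å in eight of ten of the card's reactions, 2.19 Å by the card's estimate and 2.21 Å in the calculation; the longer breaking bond (C9-S7 here) measures 2.36 Å to 2.42 Å in eight of ten of the card's reactions, 2.40 Å by the card's estimate and 2.42 Å in the calculation.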